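Exam question: for the step `C/[CH:2]=[CH:3]/[CH:7]=[C:8](/F)[CH3:5]>>C[CH2:2]/[CH:3]=[CH:7]\[C:8](F)=[CH2:5]`, what is "the barrier", given that one saddle point can be quoted as several numbers?

The bond H5-C5 breaks and the bond H5-C2 forms. C5 is a methyl carbon on C8, and C8 also carries the fluorine; C2 carries the other methyl group of the molecule. Between C5 and C2 lies the row C8, C7, C3, and the double bonds shift along it: C5-C8 rises to a double bond, C7-C3 rises to a double bond, C8-C7 drops to a single bond and C3-C2 drops to a single bond. The step drawn here, read from left to right, is a [1,5]-sigmatropic hydrogen shift.

Three questions stand open. How high is the saddle point above the reactant? How far does that figure move from one kind of energy to the next? And how far does it move when the same geometries are taken to other levels?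

The level is ωB97M-V/def2-TZVP//B3LYP-D3(BJ)/def2-SVP in the gas phase, the energies are given in electronic energy and a barrier is counted from the reactant at its lowest located minimum, unless something else is named. On that footing, the calculation gives a 42.6 kcal/mol barrier at ωB97M-V/def2-TZVP//B3LYP-D3(BJ)/def2-SVP in the gas phase, in electronic energy, above the reactant at its lowest located minimum.

The first correction to the bare electronic energy is the zero-point energy, and with it the step has a 39.9 kcal/mol barrier at ωB97M-V/def2-TZVP//B3LYP-D3(BJ)/def2-SVP in the gas phase, in electronic energy with zero-point energy, above the reactant at its lowest located minimum. Counted as a shift, going from electronic energy to electronic energy with zero-point energy at B3LYP-D3(BJ)/def2-SVP in the gas phase lowers the barrier, counted from the reactant at its lowest located minimum, by 2.7 kcal/mol.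

The enthalpy of activation is the difference in enthalpy between the saddle point and the reactant, the heat taken up at constant pressure in reaching the one from the other. In enthalpy, the step shows a 39.2 kcal/mol barrier at ωB97M-V/def2-TZVP//B3LYP-D3(BJ)/def2-SVP in the gas phase, in enthalpy, above the reactant at its lowest located minimum. As a shift, going from electronic energy to enthalpy at B3LYP-D3(BJ)/def2-SVP in the gas phase lowers the barrier, counted from the reactant at its lowest located minimum, by 3.4 kcal/mol.

Free energy is the next kind, and the harmonic treatment gives a 40.8 kcal/mol barrier at ωB97M-V/def2-TZVP//B3LYP-D3(BJ)/def2-SVP in the gas phase, in free energy (harmonic, 1 atm), above the reactant at its lowest located minimum. As a shift, going from electronic energy to free energy (harmonic, 1 atm) at B3LYP-D3(BJ)/def2-SVP in the gas phase lowers the barrier, counted from the reactant at its lowest located minimum, by 1.8 kcal/mol. Handling the low modes after Grimme leads to a 40.8 kcal/mol barrier at ωB97M-V/def2-TZVP//B3LYP-D3(BJ)/def2-SVP in the gas phase, in free energy (low modes after Grimme, 1 atm), above the reactant at its lowest located minimum. A change of standard state remains to be made. The harmonic treatment then comes to a 40.8 kcal/mol barrier at ωB97M-V/def2-TZVP//B3LYP-D3(BJ)/def2-SVP in the gas phase, in free energy (harmonic, 1 M), above the reactant at its lowest located minimum, and the treatment of the low modes after Grimme comes to a 40.8 kcal/mol barrier at ωB97M-V/def2-TZVP//B3LYP-D3(BJ)/def2-SVP in the gas phase, in free energy (low modes after Grimme, 1 M), above the reactant at its lowest located minimum.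

The geometries now stay as they are, and only the method behind the energy changes. With the saddle point and the minima on both sides kept as optimised at B3LYP-D3(BJ)/def2-SVP, the barrier in electronic energy above the reactant at its lowest located minimum in the gas phase comes to 39.5 kcal/mol at B3LYP-D3(BJ)/def2-SVP, 38.0 kcal/mol at PBE0-D3(BJ)/def2-SVP, 41.1 kcal/mol at ωB97X-D/def2-SVP, 42.4 kcal/mol at ωB97X-D/def2-TZVP and 42.6 kcal/mol at ωB97M-V/def2-TZVP. Set against the level of the geometries, from B3LYP-D3(BJ)/def2-SVP to PBE0-D3(BJ)/def2-SVP//B3LYP-D3(BJ)/def2-SVP the barrier, counted from the reactant at its lowest located minimum, falls by 1.5 kcal/mol; both barriers are in electronic energy in the gas phase. In the same comparison, from B3LYP-D3(BJ)/def2-SVP to ωB97X-D/def2-SVP//B3LYP-D3(BJ)/def2-SVP the barrier, counted from the reactant at its lowest located minimum, rises by 1.6 kcal/mol; both barriers are in electronic energy in the gas phase. Likewise, from B3LYP-D3(BJ)/def2-SVP to ωB97X-D/def2-TZVP//B3LYP-D3(BJ)/def2-SVP the barrier, counted from the reactant at its lowest located minimum, rises by 2.9 kcal/mol; both barriers are in electronic energy in the gas phase.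

The medium comes last, with four continuum treatments of the same step. In the first, the barrier, counted from the reactant at its lowest located minimum, moves by 0.5 kcal/mol on the way from the gas phase into a conductor-like polarizable continuum model of acetonitrile, at B3LYP-D3(BJ)/def2-SVP, in electronic energy: the two values count as about the same. In the second, the barrier, counted from the reactant at its lowest located minimum, moves by 0.6 kcal/mol on the way from the gas phase into the SMD (solvation model based on density) continuum model of acetonitrile, at B3LYP-D3(BJ)/def2-SVP, in electronic energy: the two values count as about the same. In the third, the barrier, counted from the reactant at its lowest located minimum, moves by 0.3 kcal/mol on the way from the gas phase into a conductor-like polarizable continuum model of toluene, at B3LYP-D3(BJ)/def2-SVP, in electronic energy: the two values count as about the same. In the fourth, the barrier, counted from the reactant at its lowest located minimum, moves by 0.4 kcal/mol on the way from the gas phase into the SMD (solvation model based on density) continuum model of toluene, at B3LYP-D3(BJ)/def2-SVP, in electronic energy: the two values count as about the same.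

Where does the step lead? The path has a 4.3 kcal/mol reaction energy at B3LYP-D3(BJ)/def2-SVP in the gas phase, in electronic energy, between the minima at the two ends of the path. The step has a 3.6 kcal/mol reaction energy at ωB97M-V/def2-TZVP//B3LYP-D3(BJ)/def2-SVP in the gas phase, in electronic energy, between the minima at the two ends of the path.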